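Student: When the cyano group in this molecule turns itself round, where along the way does the energy peak, and what are the two bonds doing there?

Tutor: Start with what is drawn. The reactant is `C[C@@H](O)[C@@H:7](C)[C:6]#[N:5]`. C7 is a carbon with four different neighbours: a hydrogen, a methyl group, the carbon that bears the hydroxyl group and another methyl, and C6 of the cyano group. C6 is triply bonded to N5, which is the end of the chain. In the product, `C[C@@H](O)[C@@H:7](C)[N+:5]#[C-:6]`, the same unit is attached the other way round: N5 now sits on C7 and carries a formal positive charge, while C6 is the terminal atom with a formal negative charge. Two bonds change. C7-C6 breaks. C7-N5 forms. The triple bond is drawn triple on both sides. While C7 passes from one end to the other, C7, C6 and N5 make a ring of three atoms.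

What would one expect from the structures alone? A forecaster who saw no numbers reasoned that the migrating carbon could carry some positive charge with the help of its substituents, and that this should take something off the cost. It reasoned that giving up the bond from C7 to the triply bonded carbon should still be expensive, and it guessed its barrier from that. On the sequence, the forecaster argued that the lone pair on nitrogen would be turned away from C7 in the linear nitrile, so the breaking bond should stretch before the new one could build up. The forecaster judged that the product would be the less stable isomer, so the transition state should lie past the middle of the path. It expected no intermediate, only a continuous passage over one bridged saddle.

Now walk along the path. Two conventions come before anything else: what follows is electronic energy at B3LYP-D3(BJ)/def2-SVP in the gas phase wherever nothing else is named, with each barrier counted from the minimum at the reactant end of the path; and by bond order is meant the Wiberg bond order in the IAO basis, by charge the IAO charge.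

Look at the triangle once C7 has started across: at 25% of the stretch of the path in which the bonds change the electronic energy at B3LYP-D3(BJ)/def2-SVP in the gas phase is 54.4 kcal/mol above the minimum at the reactant end of the path, with C7-N5 at 2.07 Å (bond order 0.19), C7-C6 at 1.65 Å (0.78).

Where is the summit? The transition state lies at 50% of the stretch of the path in which the bonds change. The calculation gives there a barrier of 62.5 kcal/mol in electronic energy above the minimum at the reactant end of the path at B3LYP-D3(BJ)/def2-SVP in the gas phase. On the same geometries the second method gives a barrier of 57.1 kcal/mol in electronic energy above the minimum at the reactant end of the path at ωB97M-V/def2-TZVP//B3LYP-D3(BJ)/def2-SVP in the gas phase. On the height, the blind forecast of 41.0 kcal/mol for the barrier in electronic energy above the minimum at the reactant end of the path at B3LYP-D3(BJ)/def2-SVP in the gas phase came out 21.5 kcal/mol too low. On the place of the summit, the blind forecast that the transition state would be late does not hold: judged by how far the bond changes have come, the transition state is central.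

Next, ask how each of the two bonds gets through its own change. For the bond being made, C7-N5 reaches half of its change at 55% of the stretch of the path in which the bonds change. For the bond being given up, C7-C6 reaches half of its change at 44% of that stretch. On the sequence, the blind forecast that C7-C6 would change before C7-N5 along the path has the numbers leaning in its favour: they put C7-C6 ahead, though not by enough on every measure for a firm call.

Then go to the far end of the stretch and look at how C7 stands to each end of the cyano unit there: at 98% of the stretch of the path in which the bonds change the electronic energy at B3LYP-D3(BJ)/def2-SVP in the gas phase is 38.4 kcal/mol above the minimum at the reactant end of the path, with C7-N5 at 1.50 Å (bond order 0.90), C7-C6 at 2.31 Å (0.06).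

That leaves the question of how the passage is divided up: the blind forecast that the path would run in one stage holds: the path has a single stage.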